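Notes to self on the loss of dihydrogen from `O=[CH:7][C@]1(CO)[CH2:6]N1`. The forecaster thought first about where the two departing hydrogens sit. Reading the drawing: H7 is the formyl hydrogen on C7, H6 is a hydrogen on the ring carbon C6, and C7 and C6 are both attached to the quaternary ring carbon that also carries the hydroxymethyl group. C7 and C6 are not bonded to each other, on either side of the arrow. The whole step as drawn is `O=[CH:7][C@@]1(CO)N[CH2:6]1>>[H][H].[O+]#[C:7][C@@]1(CO)N[CH-:6]1`. Three bonds change: C6-H6 breaks, C7-H7 breaks, and H6-H7 forms. Counting H6, C6, the quaternary carbon, C7 and H7 gives the five-membered ring of reacting atoms.

Now the forecaster's chain of thought. The forecaster reasoned that the electrons left behind could not pair up into a new carbon-carbon bond. It thought the product would therefore carry separated charges, a cationic C7 triply bonded to oxygen and an anionic C6 inside the three-membered ring. The forecaster mistakenly judged that nothing in the molecule would stabilise either charge, though a lone pair from the oxygen on C7 does stabilise the acylium cation. The reaction was thus expected to cost a great deal of energy, and the transition state was expected to look like the product. For the barrier, the forecaster argued that the cost should come close to that of breaking two carbon-hydrogen bonds minus what the new bond between the hydrogens gives back. On the lengths, the forecaster held that H7 would leave C7 as something like a hydride and that this departure should be the easier one. It expected the bond at C6 to be the harder one to break, so it guessed that C6-H6 would be the more stretched of the two at the saddle point.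

On to the calculation, geometry before energy. At the start the calculation gives C6-H6 at 1.09 Å at the reactant end of the path and C7-H7 at 1.12 Å. The saddle point shows 1.01 Å for H6-H7 and 1.52 Å for C6-H6 and 1.72 Å for C7-H7 at the transition state. For reference, free dihydrogen at the end of the path has H6-H7 at 0.76 Å at the product end of the path. Setting the two carbon-hydrogen distances side by side, C7-H7 at the transition state, 1.72 Å, is longer than C6-H6, 1.52 Å. The guess that C6-H6 would be the more stretched of the two does not hold.

A convention to note before the electronic quantities: charges are IAO charges and bond orders are Wiberg bond orders in the IAO basis, at B3LYP-D3(BJ)/def2-SVP. In bond-order terms, the bond order of C7-H7 at the transition state, 0.32, is smaller than that of C6-H6, 0.44. The calculation also gives a bond order of 0.49 for H6-H7 at the transition state. As progress along each change: C6-H6 stands at 53% of its change in bond order, and C7-H7 stands at 65% of its change in bond order. For the pair of bonds at H6, at the transition state, C6-H6 and H6-H7 are about equally far along. Averaged over the set, the three forming and breaking bonds have made 56% of their change in bond order on average at the transition state. On the profile itself, the path has a single stage.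

What do the charges say about the hydride picture for H7? The calculation starts from H7 with a charge of 0.10 e at the reactant end of the path and C7 with a charge of 0.25 e. At the saddle point it gives H7 with a charge of -0.12 e at the transition state and C7 with a charge of 0.36 e. The other hydrogen and its carbon have H6 with a charge of 0.08 e and C6 with a charge of -0.18 e.

Energies next, and the convention for them: energies are given in electronic energy at ωB97M-V/def2-TZVP//B3LYP-D3(BJ)/def2-SVP in the gas phase, unless something else is named, and a barrier is counted from the minimum at the reactant end of the path. The calculation gives a barrier of 133.6 kcal/mol in electronic energy above the minimum at the reactant end of the path at ωB97M-V/def2-TZVP//B3LYP-D3(BJ)/def2-SVP in the gas phase. The end points are separated by a reaction energy of 104.9 kcal/mol in electronic energy between the minima at the two ends of the path at ωB97M-V/def2-TZVP//B3LYP-D3(BJ)/def2-SVP in the gas phase. To see how the functionals spread, the same saddle point gives a barrier in electronic energy above the minimum at the reactant end of the path in the gas phase of 127.1 kcal/mol at B3LYP-D3(BJ)/def2-SVP, 135.5 kcal/mol at M06-2X/def2-TZVP and 133.6 kcal/mol at ωB97M-V/def2-TZVP.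

Now the guesses, one at a time. On the height of the climb, the blind forecast of 115.0 kcal/mol for the barrier in electronic energy above the minimum at the reactant end of the path at ωB97M-V/def2-TZVP//B3LYP-D3(BJ)/def2-SVP in the gas phase came out 18.6 kcal/mol too low. On the ring carbon's bond to hydrogen, the blind forecast of 1.65 Å for C6-H6 at the transition state came out 0.13 Å too long, which counts as a hit. On the formyl bond, the forecast of 1.50 Å for C7-H7 came out 0.22 Å too short. On where the saddle point lies along the path, the blind forecast that the transition state would be late does not hold: the saddle point is central.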